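`CC(C)(C)O/[C:5]([CH:7]=[CH2:6])=[CH:3]/[CH:2]=[CH:9]\[CH3:1]>>CC(C)(C)O[C:5](=[CH:7]/[CH3:6])/[CH:3]=[CH:2]\[CH:9]=[CH2:1]`

`C/[C:5]([CH:7]=[CH2:6])=[CH:3]/[CH:2]=[CH:9]\[CH3:1]>>C[C:5](=[CH:7]/[CH3:6])/[CH:3]=[CH:2]\[CH:9]=[CH2:1]`

Taken from left to right as drawn, the one reaction is a [1,7]-sigmatropic hydrogen shift and so is the other.

One change separates the two structures: the tert-butoxy member has a tert-butoxy group on C5, bound through its oxygen, and the methyl member has a methyl group there. Each left-hand side is an open chain of seven carbons, running C6, C7, C5, C3, C2, C9, C1, with double bonds at C6-C7, C3-C5 and C2-C9. C1 is the saturated end, and it holds H1. Each right-hand side is a chain of the same seven carbons, now saturated at C6. For both members the right-hand side has the new C6-H1 bond, and the C1-H1 bond is lost. C1-C9, C2-C3 and C5-C7 each rise to a double bond. C2-C9, C3-C5 and C6-C7 each drop to a single bond. The changed group sits on C5 on both sides, directly on an atom whose bonds change: C3-C5 and C5-C7 meet there. C5 is bonded to C7, and C7 is bonded to C6, the atom holding H1 on the right-hand side. Between C5 and C1 stand C3, C2 and C9.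

Both reaction energies are defined alike: the difference between the reactant and the product, each at its lowest located minimum, with the left-hand side subtracted; only the kind of energy changes; level and medium stay B3LYP-D3(BJ)/def2-SVP and the gas phase; reactants and products keep the structures optimised at B3LYP-D3(BJ)/def2-SVP, where their harmonic frequencies are computed as well; a difference of 1.0 kcal/mol or less is too close to call; above that, the lower reaction energy is the more negative or less positive one; in the free energies the temperature is 298.15 K and each molecule is an ideal gas at 1 atm.

For the reaction energy in electronic energy the calculation returns 0.9 kcal/mol for the tert-butoxy member and 3.1 kcal/mol for the methyl member, so that the tert-butoxy member lies 2.2 kcal/mol lower.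

Taken in free energy, the reaction energy is 1.5 kcal/mol in the tert-butoxy member's case and 3.3 kcal/mol in the methyl member's, so that the tert-butoxy member lies 1.8 kcal/mol lower.

On paper, the methyl member's reaction forwards and the tert-butoxy member's backwards add up to an exchange, whose energy is the methyl member's reaction energy less the tert-butoxy member's.

Between electronic energy and free energy the shifts in reaction energy are +0.6 kcal/mol for the tert-butoxy member, +0.2 kcal/mol for the methyl member; the difference was +2.2 kcal/mol and becomes +1.8 kcal/mol: a change of 0.4 kcal/mol.

From 63 reactions of this class 140 pairs were formed and counted: the median sizes are 0.3 kcal/mol for the shift of a reaction energy and 0.5 kcal/mol for the change of a difference; in eight pairs out of ten the change stays at 0.8 kcal/mol or less; a lower member is named in electronic energy in 90 pairs; in free energy that member stays lower in 80, gives way in none, and the call is too close in 10; this pair was itself counted.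

If the pair is a new one of this class, take the difference in free energy to be its value in electronic energy: within 0.8 kcal/mol of that value eight times out of ten; of the 90 ranked pairs the ranking survives in 80; single reaction energies are shifted no more than differences in this class: 0.3 kcal/mol against 0.5 kcal/mol in the median; the 0.8 kcal/mol reflects how the differences scatter, not how accurate the harmonic treatment is.

The rule, applied to this pair, misses by 0.4 kcal/mol, within the 0.8 kcal/mol allowed; and the tert-butoxy member keeps the lower reaction energy from electronic energy to free energy.

How often such an estimate holds was counted on some computed cases of the class; for further cases it may hold less often.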